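Which bonds have to be made, and which have to change, in `CC(C)/[CH:6]=[S+:7]/[O-:4].C[C:9]#[C:3]C(F)F>>CC(C)[C@H:6]1[S:7][O:4][C:3](C(F)F)=[C:9]1C`?

Two bonds form: C6-C9 and O4-C3. C6-S7 drops to a single bond. C9-C3 is drawn as a triple bond on the left and as a double bond on the right. S7 and O4 are joined on both sides, and the formal charges they carry on the left are gone on the right.

What do these atoms bear? C6 has the isopropyl group, C9 a methyl group and C3 the difluoromethyl group. The product is a ring of five atoms, with sulfur and oxygen next to each other.

As drawn, from left to right, this step is a 1,3-dipolar cycloaddition of a sulfine (a thiocarbonyl oxide) to an alkyne.

That settles the structures and leaves the energies open. How high is the saddle point between the two partners and this ring? What number does that same saddle point take at other levels? What does a surrounding medium do to it? And how much energy separates the two ends of the path?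

The height comes with a convention attached. The level is ωB97M-V/def2-TZVP//B3LYP-D3(BJ)/def2-SVP in the gas phase and the energies are given in electronic energy, unless something else is named; a barrier is counted from the complex of the two partners. The calculation finds a 25.3 kcal/mol barrier in electronic energy above the complex of the two partners at ωB97M-V/def2-TZVP//B3LYP-D3(BJ)/def2-SVP in the gas phase for this step.

That number belongs to one saddle point and one way of evaluating it. What do other levels make of the same structures? On the geometries optimised at B3LYP-D3(BJ)/def2-SVP, the saddle point's and those of the minima on both sides, the barrier in electronic energy above the complex of the two partners in the gas phase comes to 18.0 kcal/mol at B3LYP-D3(BJ)/def2-SVP, 23.5 kcal/mol at B3LYP-D3(BJ)/def2-TZVP, 25.5 kcal/mol at M06-2X/def2-TZVP, 22.3 kcal/mol at PBE0-D3(BJ)/def2-TZVP and 25.3 kcal/mol at ωB97M-V/def2-TZVP.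

How does each of these stand against the level that produced the geometries? That level serves as the reference for three comparisons. For the first, going from B3LYP-D3(BJ)/def2-SVP to B3LYP-D3(BJ)/def2-TZVP//B3LYP-D3(BJ)/def2-SVP, in electronic energy in the gas phase, raises the barrier, counted from the complex of the two partners, by 5.5 kcal/mol. For the second, going from B3LYP-D3(BJ)/def2-SVP to M06-2X/def2-TZVP//B3LYP-D3(BJ)/def2-SVP, in electronic energy in the gas phase, raises the barrier, counted from the complex of the two partners, by 7.5 kcal/mol. For the third, going from B3LYP-D3(BJ)/def2-SVP to PBE0-D3(BJ)/def2-TZVP//B3LYP-D3(BJ)/def2-SVP, in electronic energy in the gas phase, raises the barrier, counted from the complex of the two partners, by 4.3 kcal/mol.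

Up to here the molecules stand alone. What happens to the height of the saddle point once a continuum surrounds them? Two solvents enter the calculation, each through two models. For one solvent, going from the gas phase to a conductor-like polarizable continuum model of acetonitrile at B3LYP-D3(BJ)/def2-SVP, in electronic energy, raises the barrier, counted from the complex of the two partners, by 1.7 kcal/mol. With its other model, going from the gas phase to the SMD (solvation model based on density) continuum model of acetonitrile at B3LYP-D3(BJ)/def2-SVP, in electronic energy, raises the barrier, counted from the complex of the two partners, by 1.2 kcal/mol. For the second solvent, going from the gas phase to a conductor-like polarizable continuum model of toluene at B3LYP-D3(BJ)/def2-SVP, in electronic energy, moves the barrier, counted from the complex of the two partners, by 0.9 kcal/mol, which counts as about the same. With its other model, going from the gas phase to the SMD (solvation model based on density) continuum model of toluene at B3LYP-D3(BJ)/def2-SVP, in electronic energy, moves the barrier, counted from the complex of the two partners, by 0.6 kcal/mol, which counts as about the same.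

There remains the other end of the path. How much energy lies between the two minima?

The step has a -58.3 kcal/mol reaction energy in electronic energy between the minima at the two ends of the path at B3LYP-D3(BJ)/def2-SVP in the gas phase.

The ring closes with a -48.4 kcal/mol reaction energy in electronic energy between the minima at the two ends of the path at ωB97M-V/def2-TZVP//B3LYP-D3(BJ)/def2-SVP in the gas phase.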